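In `CN(C)C(=O)C(C)(C)[C:2]1([Cl:8])[N:7]=[N:6]1>>CN(C)C(=O)C(C)(C)[C:2][Cl:8].[N:7]#[N:6]`, the reacting carbon C2 carries a chlorine atom, Cl8, and a quaternary carbon; that quaternary carbon in turn bears two methyl groups and the carbonyl carbon of a dimethylamide group.

The step drawn here, read from left to right, is a loss of dinitrogen from a diazirine to a carbene.

The reactant holds a three-membered ring. Its members are C2, N7 and N6, and the drawing joins N7 and N6 by a double bond. Each of these two nitrogen atoms has a single bond to C2 and carries no substituent, while C2 has four bonds in all, two of them inside the ring and two to its substituents. The carbonyl group of the amide stands two bonds away from C2, on the far side of the quaternary carbon.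

Two bonds break in this step, C2-N7 and C2-N6, and both belong to the same carbon. N7-N6 rises to a triple bond, and these two atoms make up dinitrogen, a separate molecule. C2 now bears two substituents, Cl8 and the quaternary carbon.

One level throughout, B3LYP-D3(BJ)/def2-SVP, gas phase, geometries and harmonic frequencies included; in this class one molecule passes through the saddle point; each barrier is taken from the reactant at its lowest located minimum. Zero-point energy is what a molecule's vibrations keep at absolute zero; a barrier takes in its change from starting point to saddle point. This step's barrier goes from 35.1 kcal/mol in electronic energy to 32.6 kcal/mol with zero-point energy: by -2.5 kcal/mol. The corrections of 106 counted steps of the class have a median of -2.2 kcal/mol; four fifths lie from -2.4 kcal/mol to -1.7 kcal/mol; the step told here lies under that range. Take 2.2 kcal/mol off a further step's electronic barrier to estimate its barrier with zero-point energy; of the class's counted steps at least four in five lay within the margin, 0.5 kcal/mol. The rule's answer for this step is 32.9 kcal/mol, the calculated barrier 32.6 kcal/mol; they part by 0.3 kcal/mol: inside the margin; the margin is the greater distance from the median to an end of the range, so a step past the end nearer the median may still fall inside it.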